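`O=C1CC[N+:5](=[CH2:9])[N-:4]1.COC(=O)[CH:3]=[CH2:8]>>COC(=O)[C@H:3]1[N:4]2C(=O)CC[N:5]2[CH2:9][CH2:8]1`

`O=C1CC[N+:5](=[CH2:9])[N-:4]1.C[CH:3]=[CH2:8]>>C[C@@H:3]1[N:4]2C(=O)CC[N:5]2[CH2:9][CH2:8]1`

One class holds both reactions shown: taken from left to right as drawn, either one is a 1,3-dipolar cycloaddition of an azomethine imine to an alkene.

Both reactions have the same ring partner on the left-hand side: a five-membered ring with two bonded nitrogens, N4 and N5, and a carbonyl group next to N4. N4 carries the negative charge, N5 carries the positive charge, and N5 is double-bonded to C9, a methylene carbon outside the ring. Beside it stands an alkene, with a methylene end at C8 and the double bond running to C3. On the right-hand side, each reaction has one molecule with two five-membered rings that share the nitrogen-nitrogen bond, and the formal charges are gone. Two bonds are new in both products: C9-C8 and N4-C3. C9-N5 drops to a single bond, and C8-C3 drops to a single bond. The one changed group is the substituent on C3: a methoxycarbonyl group in the methoxycarbonyl member and a methyl group in the methyl member. It sits directly on an atom whose bonds change, on both sides of the reaction. On the left, that atom is the alkene carbon; on the right, it is the ring carbon bonded to N4 and C8.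

What is compared throughout is the electronic reaction energy in the gas phase; which member has the lower, that is the more negative, reaction energy is said only for differences above 1.0 kcal/mol; the structures of reactants and products were optimised once, at B3LYP-D3(BJ)/def2-SVP, and both levels use them; right-hand side less left-hand side, taken between the separate, relaxed molecules of the two sides: that is either member's reaction energy.

The reaction energies at B3LYP/def2-SVP are -33.3 kcal/mol (the methoxycarbonyl member) and -37.9 kcal/mol (the methyl member); the methyl member's reaction energy is the lower of the two, by 4.6 kcal/mol.

Taken at B3LYP-D3(BJ)/def2-SVP, the reaction energy is -41.8 kcal/mol in the methoxycarbonyl member's case and -44.6 kcal/mol in the methyl member's, so that the methyl member lies 2.8 kcal/mol lower.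

Run the methyl member's reaction forwards and the methoxycarbonyl member's backwards, on paper: the energy of that exchange is the methyl member's reaction energy less the methoxycarbonyl member's.

On going from B3LYP/def2-SVP to B3LYP-D3(BJ)/def2-SVP the reaction energy of the methoxycarbonyl member shifts by -8.5 kcal/mol, the one of the methyl member by -6.7 kcal/mol; that takes the difference from -4.6 kcal/mol to -2.8 kcal/mol: a change of 1.8 kcal/mol.

For 288 counted pairs from 303 reactions of the class, the median shift of a reaction energy is 8.4 kcal/mol in size, the median change of a difference 0.7 kcal/mol; eight in ten differences change by 1.4 kcal/mol or less; a lower member can be named at B3LYP/def2-SVP in 199 pairs: at B3LYP-D3(BJ)/def2-SVP the same member is lower in 174, the other in 2, and the call is too close in 23; this pair is one of the pairs counted for the class.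

In the case of one more pair from this class, the difference at B3LYP/def2-SVP is kept as the estimate at B3LYP-D3(BJ)/def2-SVP, with 1.4 kcal/mol either way covering eight cases out of ten; of the 199 ranked pairs the ranking survives in 174; single reaction energies are shifted at least twice as much, 8.4 kcal/mol against 0.7 kcal/mol in the median; the counts compare one setting with the other and give no verdict on either level.

For this pair the rule is off by 1.8 kcal/mol, a miss outside the 1.4 kcal/mol that covers eight pairs in ten; at B3LYP/def2-SVP as at B3LYP-D3(BJ)/def2-SVP, the lower reaction energy belongs to the methyl member.

How often such an estimate holds was counted on some computed cases of the class; for further cases it may hold less often.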